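`O=[C:6]1[CH2:4][C@@H:3](c2ccccn2)[CH2:1]1`

What does the drawing alone give away? A four-membered ring holds a carbonyl carbon, C6, flanked by the methylene carbons C4 and C1. The fourth ring atom, C3, is bonded to both methylene carbons and carries one hydrogen and a pyridyl group, attached at the carbon next to the pyridine nitrogen. The step itself is this: `O=[C:6]1[CH2:4][C@@H:3](c2ccccn2)[CH2:1]1>>O=[C:6]=[CH2:4].c1ccc([CH:3]=[CH2:1])nc1`. The step drawn here, read from left to right, is a [2+2] cycloreversion of a cyclobutanone to a ketene and an alkene.

Which bonds have to change? C4-C3 and C1-C6 break. C4-C6 rises to a double bond, and C3-C1 rises to a double bond.

What should all this cost, before any number is looked at? The forecaster reasoned that two sigma bonds would be worth more than the two pi bonds gained. It concluded that the products should lie above the cyclobutanone. The forecaster thought that conjugation of the new vinyl group with the pyridine ring would soften that climb. For the barrier the forecaster pictured a twisted saddle point with diradical character at C3 and C6. The forecaster argued that the pyridyl group on C3 would spread that character into its ring and ease the climb. It expected the cleavage of two carbon-carbon bonds to keep the barrier above the reaction energy.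

What has to be fixed before a figure means anything? Barriers are counted from the reactant at its lowest located minimum; unless something else is named they are given in electronic energy, in the gas phase, at ωB97M-V/def2-TZVP//B3LYP-D3(BJ)/def2-SVP.

How high, then, is the saddle point? The calculation gives a 52.3 kcal/mol barrier in electronic energy above the reactant at its lowest located minimum at ωB97M-V/def2-TZVP//B3LYP-D3(BJ)/def2-SVP in the gas phase. The blind forecast of 50.0 kcal/mol for the barrier in electronic energy above the reactant at its lowest located minimum at ωB97M-V/def2-TZVP//B3LYP-D3(BJ)/def2-SVP in the gas phase lies 2.3 kcal/mol under the calculated value.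

Does that figure stay put at other levels on the same geometries? On the geometries optimised at B3LYP-D3(BJ)/def2-SVP, the saddle point's and those of the minima on both sides, the barrier in electronic energy above the reactant at its lowest located minimum in the gas phase comes to 43.8 kcal/mol at B3LYP-D3(BJ)/def2-SVP, 50.0 kcal/mol at M06-2X/6-311+G(d,p), 53.0 kcal/mol at M06-2X/6-31G(d), 49.3 kcal/mol at M06-2X/def2-TZVP and 52.3 kcal/mol at ωB97M-V/def2-TZVP. What does each move away from the geometry's own level amount to? Set against B3LYP-D3(BJ)/def2-SVP, M06-2X/6-31G(d)//B3LYP-D3(BJ)/def2-SVP raises the barrier, counted from the reactant at its lowest located minimum, by 9.2 kcal/mol, both in electronic energy in the gas phase. Next, set against B3LYP-D3(BJ)/def2-SVP, M06-2X/6-311+G(d,p)//B3LYP-D3(BJ)/def2-SVP raises the barrier, counted from the reactant at its lowest located minimum, by 6.2 kcal/mol, both in electronic energy in the gas phase. Last of the three, set against B3LYP-D3(BJ)/def2-SVP, M06-2X/def2-TZVP//B3LYP-D3(BJ)/def2-SVP raises the barrier, counted from the reactant at its lowest located minimum, by 5.5 kcal/mol, both in electronic energy in the gas phase.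

And the medium: does it move the barrier? Two continuum models of each of two solvents can be asked. Starting with the first solvent, going from the gas phase to a conductor-like polarizable continuum model of acetonitrile at B3LYP-D3(BJ)/def2-SVP, in electronic energy, lowers the barrier, counted from the reactant at its lowest located minimum, by 2.0 kcal/mol. With its second model, going from the gas phase to the SMD (solvation model based on density) continuum model of acetonitrile at B3LYP-D3(BJ)/def2-SVP, in electronic energy, moves the barrier, counted from the reactant at its lowest located minimum, by 0.9 kcal/mol, which counts as about the same. Turning to the other solvent, going from the gas phase to a conductor-like polarizable continuum model of toluene at B3LYP-D3(BJ)/def2-SVP, in electronic energy, lowers the barrier, counted from the reactant at its lowest located minimum, by 1.1 kcal/mol. Its second model completes the set: going from the gas phase to the SMD (solvation model based on density) continuum model of toluene at B3LYP-D3(BJ)/def2-SVP, in electronic energy, moves the barrier, counted from the reactant at its lowest located minimum, by 0.6 kcal/mol, which counts as about the same.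

Where does the step lead in the end? The path has a reaction energy in electronic energy between the minima at the two ends of the path at B3LYP-D3(BJ)/def2-SVP in the gas phase that comes to 18.6 kcal/mol. It also has a reaction energy in electronic energy between the minima at the two ends of the path at ωB97M-V/def2-TZVP//B3LYP-D3(BJ)/def2-SVP in the gas phase that comes to 20.9 kcal/mol. The two sides have a reaction energy in electronic energy between the separate, relaxed molecules of the two sides at ωB97M-V/def2-TZVP//B3LYP-D3(BJ)/def2-SVP in the gas phase that comes to 26.4 kcal/mol. The blind forecast of 22.0 kcal/mol for the reaction energy in electronic energy between the separate, relaxed molecules of the two sides at ωB97M-V/def2-TZVP//B3LYP-D3(BJ)/def2-SVP in the gas phase lies 4.4 kcal/mol under the calculated value.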